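`COC(=O)C[C:8](=[O:6])[OH:1].[O:9]=[CH:4][OH:7]`

What can be read off the drawings before anything is claimed? In `COC(=O)CC(=O)O`, C8 carries two oxygens, O6 drawn double and O1 drawn single and bearing H1. C8 is also joined to a methylene group, which leads on to the methyl ester group. In `O=CO`, C4 carries one hydrogen of its own and two oxygens, O9 drawn double and O7 drawn single and bearing H7. Each molecule thus brings one carbon with a doubly bound oxygen and a hydroxyl oxygen.

Which bonds have to change? H1-O9 forms and O6-H7 forms, while H1-O1 breaks and H7-O7 breaks. O1-C8 rises to a double bond, and so does C4-O7. C8-O6 drops to a single bond, and so does O9-C4. Drawn without labels, the products are the same two molecules as the reactants.

What would one expect from this alone? The forecaster pictured the two acids facing each other, with each hydroxyl hydrogen aimed at the carbonyl oxygen of the other. It reasoned that reactant complex and product complex should match in energy, and that the transition state should therefore sit at the midpoint of the path. It also reasoned that the advance of one hydrogen would make the partner carbonyl oxygen more basic and the partner hydroxyl more acidic, so that the second hydrogen would move at the same stage. The forecaster assumed that the pull of the ester group through the methylene would nearly cancel in the exchange, and that it would be too weak to part the transfers into separate stages. The forecaster concluded that the heavy atoms would need to move only slightly, and it reasoned from this to a figure for the barrier.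

Each of these claims rests on a drawing. Each needs a number, and a sceptic wants the terms of the numbers settled first. What follows is electronic energy at B3LYP-D3(BJ)/ma-def2-SVP (with p functions on hydrogen) in a conductor-like polarizable continuum model of water wherever nothing else is named, with each barrier counted from the complex of the two partners; the geometries were optimised in that medium too. Charges are IAO charges and bond orders are Wiberg bond orders in the IAO basis.

Four distances and four bond orders are the things to watch: those of the two bonds that must form and of the two that must break. Where do the two travelling hydrogens stand close to the reactant end? At 8% of the stretch of the path in which the bonds change the electronic energy at B3LYP-D3(BJ)/ma-def2-SVP (with p functions on hydrogen) in a conductor-like polarizable continuum model of water is 0.7 kcal/mol above the complex of the two partners, with H1-O9 at 1.53 Å (bond order 0.20), O6-H7 at 1.52 Å (0.20), H1-O1 at 1.02 Å (0.65), H7-O7 at 1.02 Å (0.65).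

Where on the path does the saddle point lie? The transition state lies at 50% of the stretch of the path in which the bonds change. On its location, the blind forecast that the transition state would be central holds: judged by how far the bond changes have come, the transition state is central. That is a statement on the whole set of bonds, so the pairs deserve a separate look. At the transition state, H1-O9 and O6-H7 are about equally far along, and at the transition state, H1-O1 and H7-O7 are about equally far along.

How high is the saddle point? The climb comes out as a barrier of 5.4 kcal/mol in electronic energy above the complex of the two partners at B3LYP-D3(BJ)/ma-def2-SVP (with p functions on hydrogen) in a conductor-like polarizable continuum model of water. Beside it stands a barrier of 6.2 kcal/mol in electronic energy above the complex of the two partners at ωB97M-V/def2-TZVP//B3LYP-D3(BJ)/ma-def2-SVP (with p functions on hydrogen) in a conductor-like polarizable continuum model of water. For the height, the blind forecast of 6.0 kcal/mol for the barrier in electronic energy above the complex of the two partners at B3LYP-D3(BJ)/ma-def2-SVP (with p functions on hydrogen) in a conductor-like polarizable continuum model of water came out 0.6 kcal/mol too high, which counts as a hit.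

A careful reader also wants the far side of the saddle point, with the same four bonds in view. What do they look like on the way down to the product end? At 74% of the stretch of the path in which the bonds change the electronic energy at B3LYP-D3(BJ)/ma-def2-SVP (with p functions on hydrogen) in a conductor-like polarizable continuum model of water is 1.6 kcal/mol above the complex of the two partners, with H1-O9 at 1.04 Å (bond order 0.62), O6-H7 at 1.04 Å (0.62), H1-O1 at 1.44 Å (0.24), H7-O7 at 1.45 Å (0.23).

One point at a time leaves the timing of each bond open, so what is needed now is the place where each bond reaches its midway mark. H1-O9 is half changed at 49% of the stretch of the path in which the bonds change, and O6-H7 is half changed at 50% of that stretch. For the two bonds that break, H1-O1 is half changed at 50% of that stretch, and H7-O7 is half changed at 51% of that stretch. Along the path H1-O1 and H7-O7 change together. Concerning the two bonds that form, the blind forecast that the two bonds would change together along the path holds: along the path H1-O9 and O6-H7 change together.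

One question remains: how many stages does the whole path have? The forecast that the path would run in one stage holds: the path has a single stage.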